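Notes to self on the hydrogen shift in `Fc1ccc([C@H:7]2[CH:3]=[CH:8][CH:5]=[CH:4]2)cc1`, going to `Fc1ccc([C:7]2=[CH:3][CH:8]=[CH:5][CH2:4]2)cc1`.

The forecaster's first thought was that this should be a pericyclic hydrogen migration around the five-membered ring. As drawn, H7 leaves the saturated carbon C7, which also carries the fluorophenyl group, and ends up on the neighbouring ring carbon C4. H7-C7 breaks and H7-C4 forms. In the drawings C7-C3 rises to a double bond and C3-C8 drops to a single bond. Likewise C8-C5 rises to a double bond and C5-C4 drops to a single bond. After the shift C7 belongs to the diene and C4 is the saturated ring carbon.

The forecaster pictured a single saddle point with H7 bridging C7 and C4. It reasoned that the aryl group is cut off from the diene in the reactant, and that it would be conjugated with the diene in the product. The product was therefore expected to lie below the reactant. From that energy release the forecaster inferred a saddle point on the reactant side, that is, an early one. The breaking bond to C7 should then still be fairly short, and the forming bond to C4 was expected to be the longer of the two. For the barrier the forecaster started from what it thought the parent ring would need. It argued that the aryl group should also stabilise the saddle point, since C7 was thought to take on character that the ring could delocalise. The fluorine was expected to add next to nothing. Both effects together should pull the barrier somewhat under the parent's value.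

Now the calculation, geometry before energy. On the way the change unfolds, the path runs in one stage. Starting point for the bond that goes: the optimised structure has H7-C7 measuring 1.11 Å at the reactant end of the path. At the saddle point the same bond appears as H7-C7 measuring 1.29 Å at the transition state. The forecast of 1.40 Å for H7-C7 was 0.11 Å too long, which counts as a hit. The new bond is found as H7-C4 measuring 1.34 Å, on its way to H7-C4 measuring 1.11 Å at the product end of the path. For this distance, the blind forecast of 1.48 Å for H7-C4 at the transition state was 0.14 Å too long, which counts as a hit.

Convention for what comes next: charges are IAO charges and bond orders are Wiberg bond orders in the IAO basis, at B3LYP-D3(BJ)/def2-SVP. The two bonds to hydrogen show a bond order of 0.46 for H7-C7 at the transition state and a bond order of 0.41 for H7-C4. Around the ring I find a bond order of 1.30 for C7-C3, a bond order of 1.49 for C3-C8 and a bond order of 1.42 for C8-C5. The remaining ring bond that changes has a bond order of 1.40 for C5-C4. The migrating atom goes from H7 with a charge of 0.15 e at the reactant end of the path to H7 with a charge of 0.25 e at the transition state.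

How far along is all this? H7-C7 has made 49% of its change in bond order, and H7-C4 has made 44% of its change in bond order. As one figure, the two forming and breaking bonds have made 47% of their change in bond order on average. Regarding the placement of the saddle point, the blind forecast that the transition state would be early does not hold: this is a central transition state.

Energies. Convention, to remember when rereading: barriers are counted from the reactant at its lowest located minimum; unless something else is named they are given in electronic energy, in the gas phase, at ωB97M-V/def2-TZVP//B3LYP-D3(BJ)/def2-SVP. The step ends with a -4.9 kcal/mol reaction energy in electronic energy between the separate, relaxed molecules of the two sides at ωB97M-V/def2-TZVP//B3LYP-D3(BJ)/def2-SVP in the gas phase. A check at the level of the geometry yields a barrier of 23.3 kcal/mol in electronic energy above the reactant at its lowest located minimum at B3LYP-D3(BJ)/def2-SVP in the gas phase. The number I want to keep is a barrier of 24.4 kcal/mol in electronic energy above the reactant at its lowest located minimum at ωB97M-V/def2-TZVP//B3LYP-D3(BJ)/def2-SVP in the gas phase. The blind forecast of 24.0 kcal/mol for the barrier in electronic energy above the reactant at its lowest located minimum at ωB97M-V/def2-TZVP//B3LYP-D3(BJ)/def2-SVP in the gas phase was 0.4 kcal/mol too low, which counts as a hit.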